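Notes on this one, reaction as drawn: `CC(C)(C1CCCC1)[CH:3]=[O+:8][BH3-:9]>>CC(C)(C1CCCC1)[CH2:3][O:8][BH2:9]`. C3 carries one hydrogen and stands on a saturated carbon with four carbon neighbours: C3, two methyl groups and one carbon of a cyclopentyl ring, a ring of five carbons. C3 is doubly bonded to O8, and O8 is bonded to B9, which carries three hydrogens, H9 among them. O8 bears a formal plus charge and B9 a formal minus charge, and the molecule as a whole is neutral. What I have here is an aldehyde whose oxygen is bonded to the boron of a borane unit. The reactant is a single molecule, and everything happens inside it. H9 moves from boron to carbon: B9-H9 breaks and H9-C3 forms in the same step. C3-O8 drops to a single bond. The product carries no formal charges: C3 now bears two hydrogens, O8 stands between C3 and B9 with a single bond to each, and B9 bears two hydrogens. The numbers of 33 reactions of our own computing, each, as drawn, a hydride shift from boron to carbon in the Lewis adduct of a borane and a carbonyl compound, stand together on a card (a summary in numbers, counted over reactions of one class) of this reaction's class; these reactions all start from the adduct of an aldehyde whose formyl group stands on a saturated carbon or an aromatic ring, or a ketone, and borane or dimethylborane, and have their barrier counted from that adduct, not from the free reactants. The level is ωB97M-V/def2-TZVP//B3LYP-D3(BJ)/def2-SVP in the gas phase, the energies are electronic, and a barrier counts from the minimum at the reactant end of the path. Half of the card's barriers lie under 13.2 kcal/mol, half over it; the middle eight tenths reach from 10.3 kcal/mol to 14.2 kcal/mol. As an estimate for a member left out, the median of the others has a mean absolute error of 1.3 kcal/mol; for 82% of the members it lies within two kcal/mol. The card's estimate for this reaction, made without it, comes to 13.0 kcal/mol. This reaction's barrier from the calculation itself is 13.9 kcal/mol. This reaction's barrier falls inside the span of eight of ten of the card's barriers. The estimate missed by 0.9 kcal/mol, too low; that is smaller than the card's mean error of 1.3 kcal/mol. At the saddle point, H9-C3: between 1.92 Å and 2.11 Å in eight of ten of the card's reactions, 1.98 Å by the card's estimate, 2.09 Å in the calculation; B9-H9: between 1.24 Å and 1.26 Å in eight of ten of the card's reactions, 1.25 Å by the card's estimate, 1.24 Å in the calculation.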